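A: How high is the barrier when this sugar ring moves?

B: Begin at the drawing. `COC(=O)c1ccc([O:6][C@@H:10]2[O:1][C@H:7]([CH2:5]O)[C@H:4]([OH:8])[C@H:3]([O:11]C)[C@H:2]2[OH:9])cc1` The ring runs C10-C2-C3-C4-C7-O1, and all of those atoms take part in the motion. No bond forms or breaks along the path, and the start and the end are drawn alike. The step is a tetrahydropyran ring passing out of its chair.

A: What hangs on that ring, and how do the groups stand?

B: C10 is bonded to O1 and also to O6, which leads to a benzene ring, and the far end of that benzene ring carries a methyl ester. C2 and C4 bear hydroxyl groups through O9 and O8. C3 bears a methoxy group through O11, and C7 bears a hydroxymethyl group through C5. O6 on C10 is axial, O9 on C2 is axial, O11 on C3 is axial, O8 on C4 is equatorial and C5 on C7 is axial in the starting chair. The path starts from this chair, which need not be the lower one.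

A: Where does the ring go from there?

B: From the chair the ring goes over to a twist-boat.

A: What supplied the numbers for this path?

B: The origin of both energies and geometries is a neural network potential, OrbMol v2.

A: The forecaster saw the drawing and the motion, and took this chair for the inverted, crowded form of the sugar, with O6, O11 and C5 pressing on each other across a single face. Twisting, the forecaster reasoned, splayed those groups apart and released much of that strain. Against this relief stood the full overlap of the O1 lone pair with the C10-O6 bond, which the electron-poor, ester-bearing aryl group strengthened. Hydrogen bonds across the face and between neighbouring hydroxyl groups also had to reorganise, and the twist-boat paid the usual torsional penalty. These terms seemed to cancel almost entirely, which left the twist-boat a little below the start. The forecaster placed the barrier well under that of an unstrained ring, for the eclipsing at the half-chair came with the first release of the repulsion, and a broken hydrogen bond cost little.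

B: Now the calculation, followed along the ring from start to end. Values are gas-phase electronic energy, measured from the starting form. The path crosses a barrier of 5.5 kcal/mol. One initial conformer stands behind the barrier.

A: And where does the path finish?

B: The end lies 1.7 kcal/mol above the start. The twist-boat then faces a return barrier of 3.8 kcal/mol.

A: How does the ring pucker along the way?

B: In the chair the total pucker of the ring is 0.49 Å, at the top 0.52 Å, in the twist-boat 0.74 Å.

A: How did the forecast fare?

B: On the barrier the forecaster named 6.0 kcal/mol, which is 0.5 kcal/mol too high. On end minus start the forecaster offered -1.5 kcal/mol, which is 3.2 kcal/mol too low.

A: What reference stands behind these energies?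

B: The potential aims to copy ωB97M-V with def2-TZVPD.

A: And what lies outside this calculation?

B: Other ways out of this chair, and the other chair, were not computed.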